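Here is the drawing: `c1c(ccc2c1c(nc(n2)N[c:6]1[cH:7][c:4]2c(cc1)nc(o2)C)NCCCO)C.[CH3:9]>>c1(o[c:4]2c(n1)C=C[C:6]([C@H:7]2[CH3:9])Nc1nc2ccc(cc2c(NCCCO)n1)C)C`. The forecaster thought that C7 would turn into a tetrahedral carbon. It pictured a radical left behind, with its spin centred on C6 and spread around the remaining ring carbons.

I pin down the drawing myself now. C7 carries a hydrogen. It sits between C6 and C4 in the six-membered ring. C6 carries the bridging nitrogen. C4 carries the ring oxygen. C9 is the carbon of the methyl radical. C7-C9 is the one bond that forms.

As drawn, the step is an addition of a small carbon radical to a carbon of a six-membered aromatic ring.

Back to the forecaster and the height. The forecaster reasoned that the cost would be the ring's aromatic character. It expected the new carbon-carbon sigma bond to repay part of that cost. It expected the step to be exothermic. The forecaster thought the ring would have to pucker, and it expected the methyl radical to begin to pyramidalise. A real electronic barrier should come from those two demands. The forecaster judged that this barrier would be about that of plain benzene or slightly less. It reasoned that the nitrogen on C6 would stabilise the developing radical centre through its lone pair. It expected the fused oxazole ring to extend the delocalisation. The forecaster argued that joining two species would cost translational and rotational entropy, and it expected new low modes to offset part of that cost. It inferred its free energy barrier from those two parts.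

Then the geometry. The forecaster pictured an early transition state with a long forming bond. It expected C7-C9 to be slightly longer than for benzene because of the added stabilisation.

Now I need energies. Energies are gas-phase free energy (Grimme's treatment of low modes, 298 K, 1 atm), counted from the isolated molecules, unless noted. Geometries and energies were computed with the neural network potential OrbMol v2.

I go to the height. The calculation gives a barrier of 17.6 kcal/mol. The blind forecast of 15.5 kcal/mol for the barrier lies 2.1 kcal/mol under the calculated value. For the whole step I get a reaction energy of -7.4 kcal/mol, between the separate, relaxed molecules of the two sides. One initial conformer underlies the barrier.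

I take the two ring bonds at C7 next. I see a C6-C7 distance of 1.39 Å at the path's start beside C4-C7 measuring 1.38 Å in the path's first minimum. Then comes a C6-C7 distance of 1.42 Å at the saddle, with C4-C7 measuring 1.40 Å at the saddle point. I also note C6-C7 at 1.52 Å at the product end and a C4-C7 distance of 1.48 Å at the product end of the path.

Now the new bond. Here I have a C7-C9 distance of 1.54 Å at the end of the path. Beside it stands a C7-C9 distance of 2.20 Å in the transition state. The forecast of 2.32 Å for C7-C9 is 0.12 Å longer than the calculated value. The potential mimics ωB97M-V/def2-TZVPD. To match DFT on like steps, the energy of the separated reactants was raised by four tenths of a kcal/mol.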